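Take the two six-membered rings as drawn, `O=[C:5]1[CH2:4][CH:3]=[CH:8][CH2:7][O:9]1` and `CC(=O)c1ccc([C:3]2=[CH:8][CH2:7][O:9][C:5](=O)[CH2:4]2)cc1`. In both, C3 is one carbon of the ring double bond, bonded to C4 and C8. It carries a hydrogen in the hydrogen member and a 4-acetylphenyl group in the other. And the neighbours? C4 and C7 are methylene carbons, and C5 is the carbonyl carbon, bonded to the ring oxygen O9.

What has to happen? C4-C5 and C7-O9 break. Both C4-C3 and C8-C7 rise to double bonds, O9-C5 rises to a double bond, and C3-C8 drops to a single bond. Carbon dioxide and a diene come apart. The group that varies sits directly on C3, a reacting atom.

What would you expect from the structures alone? The forecaster reasoned that an aryl ring on C3 would spread out positive charge developing on the allylic fragment. It reasoned that the ring would also conjugate with the forming C4-C3 double bond, and that this should stabilise the transition state relative to the reactant. The acetyl group was thought to weaken the cationic help but to leave that conjugation intact. The forecaster expected the 4-acetylphenyl member to have the lower barrier, and it expected the acetyl group to cancel part of the benefit. It also guessed a size for the gap.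

Unless something else is named, an energy here is an electronic energy at ωB97M-V/def2-TZVP on geometries from B3LYP-D3(BJ)/def2-SVP in the gas phase, and a barrier is counted from the reactant at its lowest located minimum. Now the two barriers: the blind forecast that the 4-acetylphenyl member would have the lower barrier holds: the barrier in electronic energy above the reactant at its lowest located minimum at ωB97M-V/def2-TZVP//B3LYP-D3(BJ)/def2-SVP in the gas phase for the 4-acetylphenyl member, 42.5 kcal/mol, is lower than that for the hydrogen member, 45.4 kcal/mol. Turning to the size of the gap, the blind forecast of 2.0 kcal/mol for the gap by which the 4-acetylphenyl member would lie below the other, both barriers taken in electronic energy above the reactant at its lowest located minimum at ωB97M-V/def2-TZVP//B3LYP-D3(BJ)/def2-SVP in the gas phase, came out 0.9 kcal/mol too small, which counts as a hit. In the calculation, the barrier in electronic energy above the reactant at its lowest located minimum at ωB97M-V/def2-TZVP//B3LYP-D3(BJ)/def2-SVP in the gas phase of the 4-acetylphenyl member lies 2.9 kcal/mol below that of the hydrogen member. You can set a second pair of barriers beside these: the barrier in electronic energy above the reactant at its lowest located minimum at B3LYP-D3(BJ)/def2-SVP in the gas phase for the hydrogen member, 40.3 kcal/mol, is higher than that for the 4-acetylphenyl member, 37.1 kcal/mol.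

Now go to the transition states. Which bond do you ask about next? C4 is bonded to C3, so begin with C4-C5. C4-C5 at the transition state of the hydrogen member, 1.79 Å, is longer than that bond at the transition state of the 4-acetylphenyl member, 1.72 Å. Across the ring, C7 is bonded to C8, and the next bond to look at is C7-O9. C7-O9 at the transition state of the hydrogen member, 2.16 Å, is shorter than that bond at the transition state of the 4-acetylphenyl member, 2.23 Å.

Then come the bond orders: bond orders are Wiberg bond orders in the IAO basis, at B3LYP-D3(BJ)/def2-SVP. How far have the two breaking bonds come? The mean share of their change in bond order that the two breaking bonds have made at the transition state of the hydrogen member, 53%, and that at the transition state of the 4-acetylphenyl member, 51%, are about the same. Which one is further along in each member? At the transition state of the hydrogen member, C4-C5 is less advanced than C7-O9, and at the transition state of the 4-acetylphenyl member, C4-C5 is less advanced than C7-O9. How evenly do they change? The synchronicity at the transition state of the hydrogen member, 0.72, is larger than that at the transition state of the 4-acetylphenyl member, 0.60. Where on the path do the saddle points stand? The transition state is central in both members. And where does the step end? The reaction energy in electronic energy between the separate, relaxed molecules of the two sides at ωB97M-V/def2-TZVP//B3LYP-D3(BJ)/def2-SVP in the gas phase for the hydrogen member, 1.0 kcal/mol, is lower than that for the 4-acetylphenyl member, 2.6 kcal/mol.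

Does the C7-O9 distance go along with the barrier?

In this pair the lower barrier in electronic energy above the reactant at its lowest located minimum at ωB97M-V/def2-TZVP//B3LYP-D3(BJ)/def2-SVP in the gas phase goes with the longer C7-O9 distance at the transition state.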